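Reading the step as drawn: `C[Si](C)(C)OC[CH2:3][C:9](=O)[N:6]=[N+:1]=[N-:8]>>C[Si](C)(C)OC[CH2:3][N:6]=[C:9]=O.[N:1]#[N:8]`. Start at C9. It is a carbonyl carbon with no hydrogen on it, and it holds three things: the carbonyl oxygen, the methylene C3 and the azide nitrogen N6. Next door, C3 is a plain methylene with two hydrogens. Its other neighbour is a second methylene, unlabelled, and that one carries the oxygen of a trimethylsilyl ether. Silicon therefore stands three bonds away from C3, and neither the silicon nor the ether oxygen belongs to any bond that changes. N6 sits at the inner end of the azide chain, bonded to C9 and drawn double to N1. N1 carries the formal plus charge and N8, at the far end of the chain, the formal minus charge. So the left side is one molecule, an acyl azide with a silyl ether at the end of its two-carbon tether.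

The step drawn here, read from left to right, is a Curtius rearrangement.

Now the bookkeeping, atom by atom. One bond forms and two break. C3-N6 forms: the methylene C3 ends up on nitrogen. C3-C9 breaks, which takes that methylene off the carbonyl carbon. N6-N1 breaks, which cuts the azide chain in two and sets N1 and N8 free as a molecule of their own. Two further bonds change without being made or lost. C9-N6 rises to a double bond, and N1-N8 rises to a triple bond. C9 keeps its oxygen, and it now has two double bonds, one to N6 and one to that oxygen. The right side thus holds two molecules: an isocyanate, in which the silyl ether tether now hangs on N6 through C3, and dinitrogen, uncharged. Both formal charges of the azide are gone. All three forming and breaking bonds meet at N6 or C3, and there is one saddle point between the two ends of this path. How far has each of the three bonds come there?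

How far a bond has come means the share that it has made of its change in Wiberg bond order between the path's two ends; energies are electronic, at B3LYP-D3(BJ)/def2-SVP, in the gas phase, counted from the minimum at the reactant end of the path. 35.2 kcal/mol up to the saddle point, -48.2 kcal/mol from end to end of the path. The saddle point in numbers: C3-N6 2.18 Å (bond order 0.17), C3-C9 1.59 Å (bond order 0.78) and N6-N1 1.82 Å (bond order 0.45). 35%: so far, on the mean, the three forming and breaking bonds have come at the saddle point; over 165 steps of the class, computed alike, the median is 35%, and the middle eight tenths run from 33% to 36%: this step lies at that median. These steps split at their median reaction energy, -47.7 kcal/mol: the more downhill half has its saddle points at a median of 35%, the other half at 35%: in this class the two halves do not part clearly; this step is of the more downhill half. Its class beside two others computed alike, in the order of their median reaction energies; each gives that median and the median of how far the bonds have come at the saddle points: this step's class, 165 steps: -47.7 kcal/mol, 35%; a transfer of two hydrogens from an amine borane to a carbonyl group, 97 steps: -15.3 kcal/mol, 38%; a 1,3-dipolar cycloaddition of nitrous oxide to an alkene, 71 steps: +0.9 kcal/mol, 42%. On the same geometries the more reliable ωB97M-V/def2-TZVP gives this step a barrier of 26.9 kcal/mol and a reaction energy of -55.9 kcal/mol. At ωB97M-V/def2-TZVP the median reaction energy for this step's class would be about -56 kcal/mol in place of -47.7 kcal/mol. At ωB97M-V/def2-TZVP the median reaction energy for the 1,3-dipolar cycloaddition of nitrous oxide to an alkene would be about -5 kcal/mol in place of +0.9 kcal/mol, so over half of the steps counted for it are downhill, not uphill.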